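`[Cl:7][C:6][Cl:2].CC(C)(C(F)(F)F)[C:9]#[CH:5]>>CC(C)(C(F)(F)F)[C:9]1=[CH:5][C:6]1([Cl:7])[Cl:2]`

`[Cl:7][C:6][Cl:2].CC(C)(C1OCCO1)[C:9]#[CH:5]>>CC(C)(C1OCCO1)[C:9]1=[CH:5][C:6]1([Cl:7])[Cl:2]`

One class holds both reactions shown: taken from left to right as drawn, either one is an addition of a singlet carbene to an alkyne (a cyclopropene forms).

A single group separates the two structures: the trifluoromethyl member carries a trifluoromethyl group at the position where the 1,3-dioxolan-2-yl member carries a 1,3-dioxolan-2-yl group, a saturated ring of five atoms with two oxygens, attached through the carbon between them. On the left-hand side of each reaction stand two molecules. One is dichlorocarbene, whose carbon C6 bears Cl7 and Cl2 and has no other bond. The other is a terminal alkyne, with its triple bond between C9 and C5, the carbon that carries the hydrogen. On the right-hand side stands one molecule, a cyclopropene, whose three-membered ring consists of C5, C6 and C9. In both members two bonds form, C6-C5 and C6-C9. C5-C9, a triple bond on the left-hand side, is a double bond on the right-hand side, and no pair of atoms loses its bond altogether. The changed group stands on none of these atoms. On each side, C9 is bonded to a quaternary carbon that also bears two methyl groups, and the changed group is attached to that carbon, one carbon away from C9.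

Neither the kind of energy nor the level changes: each number is an electronic reaction energy at B3LYP-D3(BJ)/def2-SVP; the four numbers rest on the structures optimised in the gas phase; a reaction energy is, for both members, the difference between the separate, relaxed molecules of the two sides, left-hand side subtracted from right-hand side; lower means further towards the negative; at 1.0 kcal/mol or less apart, two reaction energies are too close to call. Taken in the gas phase, the reaction energy is -74.4 kcal/mol in the trifluoromethyl member's case and -76.3 kcal/mol in the 1,3-dioxolan-2-yl member's, so that the 1,3-dioxolan-2-yl member lies 1.9 kcal/mol lower. The reaction energies in a conductor-like polarizable continuum model of acetonitrile are -73.3 kcal/mol (the trifluoromethyl member) and -75.2 kcal/mol (the 1,3-dioxolan-2-yl member): the 1,3-dioxolan-2-yl member is lower in reaction energy by 1.9 kcal/mol. The 1,3-dioxolan-2-yl member's reaction energy less the trifluoromethyl member's equals the energy of an exchange on paper, in which the 1,3-dioxolan-2-yl member's reaction runs forwards and the trifluoromethyl member's backwards. Between the gas phase and the conductor-like model of acetonitrile the shifts in reaction energy are +1.1 kcal/mol for the trifluoromethyl member, +1.1 kcal/mol for the 1,3-dioxolan-2-yl member: the difference stays at -1.9 kcal/mol, the same to the tenth. For 177 pairs from 135 reactions of the class, 0.3 kcal/mol is the median size of a difference's change, 0.4 kcal/mol that of a reaction energy's shift; in eight pairs out of ten the change is 0.7 kcal/mol or less; 79 pairs can be ranked in the gas phase, and in the conductor-like model of acetonitrile the ranking is unchanged in 67, reversed in none and lost, as too close, in 12; that count includes this pair. Looking ahead to the next pair of this class, the difference in the gas phase is kept as the estimate in the conductor-like model of acetonitrile, with 0.7 kcal/mol either way covering eight cases out of ten; the ranking is kept in 67 of 79 ranked pairs; one reaction energy alone shifts by 0.4 kcal/mol in the median, more than the 0.3 kcal/mol of a difference but short of double; what is measured is the change of medium, not the error of the continuum model. In this pair the difference is the same to the tenth at both settings, within the rule's 0.7 kcal/mol; the 1,3-dioxolan-2-yl member stays the lower member, in the gas phase and in the conductor-like model of acetonitrile.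

How often such an estimate holds was counted on some computed cases of the class; for further cases it may hold less often.

With the geometries unchanged, a better level, ωB97M-V/def2-TZVP, gives gas-phase reaction energies of -68.4 kcal/mol for the trifluoromethyl member and -69.5 kcal/mol for the 1,3-dioxolan-2-yl member.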